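What do the drawn structures show? The hydrogen member is `C=[C:9]1[N:3]=[CH:1]N=[CH:5]1>>C=[C:9]=[N:3][CH:1]1N=[CH:5]1` and the methyl member is `C=[C:9]1[N:3]=[C:1](C)N=[CH:5]1>>C=[C:9]=[N:3][C:1]1(C)N=[CH:5]1`. The reactant is a five-membered ring with two nitrogen atoms and an exocyclic methylene group on C9. C1 sits between the two ring nitrogens, and it bears the group that varies: hydrogen in `C=C1C=NC=N1`, methyl in `C=C1C=NC(C)=N1`.

Which bonds change? C9-C5 breaks and C1-C5 forms. The product holds a three-membered ring made of C1, C5 and one nitrogen, while N3 ties C1 to the cumulated chain that begins at C9. The varied group stands on an atom that receives a new bond. The reacting atoms make a ring of four atoms at the saddle point.

What would one expect from the structures alone? The forecaster reasoned that C1 changes from a planar carbon to a tetrahedral one within a small ring. It reasoned that a methyl group would release electrons toward a C1 that gives up its share of conjugation with the nitrogens. The forecaster argued that the added group should also compress the angle between the ring bonds at C1, and that this should ease the closure onto C5. A methyl member with the lower barrier was therefore expected.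

How high are the two barriers? On the convention: what follows is electronic energy at B3LYP-D3/TZVP in the gas phase wherever nothing else is named, with each barrier counted from the reactant as the data set optimised it on its own. The energies are the RGD1 data set's own, at B3LYP-D3/TZVP; the set assigned each saddle point to its reaction with a trained classifier and reports no path followed from any of them at a DFT level; bond orders and charges are ours, at B3LYP-D3(BJ)/def2-SVP on the data set's geometries. The calculation finds that the barrier in electronic energy at B3LYP-D3/TZVP in the gas phase (above the reactant as the data set optimised it on its own) of the methyl member and that of the hydrogen member lie 0.3 kcal/mol apart, which counts as about the same. On the barriers of the pair: the blind forecast that the methyl member would have the lower barrier does not hold: the barrier in electronic energy at B3LYP-D3/TZVP in the gas phase (above the reactant as the data set optimised it on its own) for the hydrogen member, 98.4 kcal/mol, and that for the methyl member, 98.1 kcal/mol, are about the same.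

How do the two changing bonds stand at each saddle point? On the quantities used: the bond orders are of Wiberg's kind, in the IAO basis and the charges are IAO charges, at B3LYP-D3(BJ)/def2-SVP on the data set's geometries. For the hydrogen case the calculation finds that C9-C5 is further along than C1-C5 at the transition state of the hydrogen member. For the methyl case, C9-C5 is further along than C1-C5 at the transition state of the methyl member. Side by side, the two members are about the same in the share of its change in bond order that C1-C5 has made, the share of its change in bond order that C9-C5 has made and the charge on C9, all at the transition state. On the position of the saddle point: the transition state is late in both members.

Where do the charges differ? The substituted atom comes up for inspection, and the calculation finds that the charge on C1 at the transition state of the methyl member, 0.31 e, is more positive than that at the transition state of the hydrogen member, 0.14 e. At the migrating carbon, the charge on C5 at the transition state of the hydrogen member, -0.16 e, is more positive than that at the transition state of the methyl member, -0.19 e.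

What does the product side cost? The calculation finds that the reaction energy in electronic energy at B3LYP-D3/TZVP in the gas phase (between the molecules of the two sides, each as the data set optimised it on its own) for the hydrogen member, 51.2 kcal/mol, is lower than that for the methyl member, 55.1 kcal/mol.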